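We begin with the groups beside each axis, and we put the first molecule on the board: `C[c:4]1[nH]c2ccc[cH:8][c:1]2[c:3]1-[c:5]1[c:2]2nn(-c3ccccc3)nc2[nH]c(=O)[c:7]1[C:6]#N`. Here C5-C3 joins a pyridone ring, itself fused to a triazole that carries a phenyl group, to the five-membered ring of an indole. Of the four atoms beside the axis of case A, C4 bears a methyl group, C1 belongs to a fused ring, C7 bears a cyano group and C2 belongs to a fused ring. We walk a finger around the axis and pair the neighbours as they pass. In the flat form of case A C7 lines up with C1, and C2 with C4. C6 is the carbon of that cyano group, and H8 sits on the benzene ring of the indole, on the carbon bonded to C1.

The next drawing is `NC(=O)c1ccc(NC(=O)CS[c:11]2nc3cnc(Cl)[n:16][c:12]3[n:13]2-[c:14]2[c:9]3ccccc3cc[cH:15]2)c(Cl)c1`, where N13-C14 ties a ring nitrogen of a purine skeleton to a naphthalene. Around N13-C14 of case B, C11 bears a sulfur substituent, C12 belongs to a fused ring, C15 bears a hydrogen and C9 belongs to a fused ring. The sulfur leads through an acetamide link to a chlorinated benzamide ring. In the flat form of case B C12 lines up with C15, and C11 with C9. N16 is the ring nitrogen bonded to C12, and H15 is our label for the hydrogen on C15.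

The last drawing is `C[n:19]1nc[cH:20][c:23]1-[c:21]1[c:17]([O:18]c2ccc(S(=O)(=O)Nc3nccs3)cc2C#N)ccc(C2CC2)[cH:24]1`, where C21-C23 links a benzene ring to a pyrazole. Around C21-C23 of case C, C17 bears an ether oxygen, C24 bears a hydrogen, N19 bears a methyl group and C20 bears a hydrogen. O18 leads on to a second benzene ring with a cyano group and a sulfonamide ending in a thiazole, and a cyclopropyl group sits on the first benzene ring. In the flat form of case C C17 lines up with C20, and C24 with N19. H20 is our label for the hydrogen on C20.

The step, each time, is a turn about the single bond between two aromatic rings, through the point where they lie in one plane. With the neighbours paired on the board, we ask one thing: how do the barriers rank, from the lowest to the highest? One saddle point was located for each; other ways were not computed. We fix our terms before we write any energy. The medium is the gas phase, the energy electronic, the zero the starting minimum. The level is a learned one: OrbMol v2, a neural network potential that copies ωB97M-V/def2-TZVPD; each barrier comes from one starting conformer only.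

First on the board we write a saddle point 20.1 kcal/mol above the start for case A. How far does the turn carry the rings towards one plane? The twist of one ring against the other of case A moves from about 50° through 4° at the transition state to about 50°. At the transition state C6···H8 of case A is down to 2.21 Å. Start and end of case A differ by 0.0 kcal/mol and count as level.

Next we write a 26.4 kcal/mol barrier for case B. The angle between the two ring planes of case B is about 65° in the first minimum, 23° at the transition state and about 60° in the second minimum. The nearest approach on that side of case B is N16···H15 at 2.16 Å. 0.1 kcal/mol parts the two ends of case B, which count as level.

Last comes a climb of 6.2 kcal/mol to the saddle point for case C. The angle between the two ring planes of case C reads 2° at the transition state, against about 50° in the first minimum and about 65° in the second minimum. O18···H20 of case C at 2.23 Å is the closest contact on its side at the transition state. Counted from the start, the final form of case C is 1.6 kcal/mol higher.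

We now line up the barriers in one column. Ranked by rising barrier: case C, case A, case B. The phenyl on the triazole, the chlorinated benzamide and the thiazole sulfonamide all stay on the board as parts of their molecules. They differ far from the moving part too, and the numbers hold all of it.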